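A dimethylboryl group and a para-fluorophenyl group stand on neighbouring carbons of one ring in `C[B:8](C)[C@@H:9]1[CH:6]=[CH:5][CH:2]=[C:4]1c1ccc(F)cc1>>C[B:8](C)[C@:4]1(c2ccc(F)cc2)[CH:9]=[CH:6][CH:5]=[CH:2]1`. As drawn, from left to right, this step is a [1,5]-sigmatropic shift of a boryl group around a cyclopentadiene ring.

What is the reactant? It is a cyclopentadiene whose five ring carbons run C9, C6, C5, C2, C4, and the ring closes between C4 and C9. C9 is the one saturated carbon of the ring: it bears a hydrogen and the boron atom B8. B8 carries two methyl groups, which gives it three carbon neighbours. C4 is a carbon of the diene and bears the para-fluorophenyl group. C2, C5 and C6 each bear one hydrogen. The ring has two double bonds, C4-C2 and C5-C6, joined by the single bond C2-C5. The molecule is neutral and has no formal charge on any atom.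

Which sigma bonds change? One forms and one breaks: B8-C4 forms and B8-C9 breaks. Boron therefore passes from C9 to its ring neighbour C4, and it keeps both methyl groups. No bond of the aryl ring stands among the changes.

What happens to the ring's other bonds? C4-C2 drops to a single bond, and so does C5-C6. C2-C5 rises to a double bond, and so does C9-C6.

What is new in the product? In `C[B:8](C)[C:4]1(c2ccc(F)cc2)[CH:9]=[CH:6][CH:5]=[CH:2]1` the saturated ring carbon is C4, which now bears both the dimethylboryl group and the para-fluorophenyl group. C9 has become a carbon of the diene and bears its hydrogen alone.

Both barriers are electronic energies in the gas phase, counted from the reactant at its lowest located minimum, on geometries from B3LYP-D3(BJ)/def2-SVP. The barrier of this step: 9.6 kcal/mol at B3LYP-D3(BJ)/def2-SVP; 7.5 kcal/mol at ωB97M-V/def2-TZVP; the move, -2.1 kcal/mol. The class's own record, 44 steps computed alike: a median move of -1.2 kcal/mol, eight of ten from -2.3 kcal/mol to -0.5 kcal/mol: this step lies inside that span. In eight of ten or more of these steps the class's median, added to the barrier at B3LYP-D3(BJ)/def2-SVP, gave the barrier at ωB97M-V/def2-TZVP to within 1.1 kcal/mol: on a next step of the class computed alike allow for that much. For this step the sum is 8.4 kcal/mol and the barrier at ωB97M-V/def2-TZVP 7.5 kcal/mol: 0.9 kcal/mol apart, within the allowance; taken as it is, the barrier at B3LYP-D3(BJ)/def2-SVP misses that at ωB97M-V/def2-TZVP by 2.1 kcal/mol; this step is one of the 44 steps counted.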